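How high is the barrier for this carbon-carbon step, and what does its transition state look like?

Let us begin where the forecaster began. It had the structures, the bonds that change, the level, the medium and the question asked, and it had no number from the calculation. You can stand in the same place, so take the step as drawn: `COC[C:1](COC)=[N+:2]([O-])[O-].[CH2:5]=[O:7]>>COC[C:1](COC)([N+:2](=O)[O-])[CH2:5][O-:7]`.

The step drawn here, read from left to right, is an addition of a nitronate to an aldehyde, the carbon-carbon step of the Henry reaction.

Partner A is `COC[C:1](COC)=[N+:2]([O-])[O-]`, which bears C1 and N2, and partner B is `[CH2:5]=[O:7]`, which bears C5 and O7.

Read the left side carefully. C1 bears two methoxymethyl groups and stands double-bonded to N2, which carries two oxygens. C5 bears only hydrogens and stands double-bonded to O7. To reach the right side, C1-C5 forms, C1-N2 drops to a single bond, one bond from N2 to oxygen rises to a double bond and C5-O7 drops to a single bond, and the negative charge comes to rest on O7. All of that can be read from the drawing alone.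

Now for the judgement. The forecaster reasoned that partner B should react readily at C5, with no donor substituent to tame it. Against that, the forecaster reasoned that the new bond would create a quaternary centre at C1 and that partner B would have to squeeze between the groups there. It also reasoned that partner A would trade a delocalized charge for one localized on O7. The forecaster judged that this trade would keep the step close to thermoneutral and would push the transition state toward the middle of the path. The forecaster reasoned that the balance of these factors would fix the barrier above the complex. The forecaster concluded that C1-C5 should be partly made at the transition state and that this transition state should be central.

With that on the table, let us turn to the calculation, taking the height of the saddle point and then its shape.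

The level is M06-2X/def2-TZVP//B3LYP-D3(BJ)/ma-def2-SVP (with p functions on hydrogen) in a conductor-like polarizable continuum model of dimethyl sulfoxide and the energies are given in electronic energy, unless something else is named; a barrier is counted from the complex of the two partners; the geometries were optimised in that medium too.

The top of the path is a genuine saddle point, with a single imaginary frequency of 318i cm-1. How high does it stand? The calculation gives a barrier in electronic energy above the complex of the two partners at M06-2X/def2-TZVP//B3LYP-D3(BJ)/ma-def2-SVP (with p functions on hydrogen) in a conductor-like polarizable continuum model of dimethyl sulfoxide that comes to 2.7 kcal/mol. The blind forecast of 9.0 kcal/mol for the barrier in electronic energy above the complex of the two partners at M06-2X/def2-TZVP//B3LYP-D3(BJ)/ma-def2-SVP (with p functions on hydrogen) in a conductor-like polarizable continuum model of dimethyl sulfoxide came out 6.3 kcal/mol too high.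

For the step as a whole, the two ends of the path are related by a -0.8 kcal/mol reaction energy in electronic energy between the minima at the two ends of the path at M06-2X/def2-TZVP//B3LYP-D3(BJ)/ma-def2-SVP (with p functions on hydrogen) in a conductor-like polarizable continuum model of dimethyl sulfoxide.

What does it take to bring the two partners into their saddle-point shapes? The electronic distortion energy of partner A at B3LYP-D3(BJ)/ma-def2-SVP (with p functions on hydrogen) in a conductor-like polarizable continuum model of dimethyl sulfoxide, 7.4 kcal/mol, is smaller than that of partner B, 11.5 kcal/mol. Set against those costs stands an electronic interaction energy of -21.7 kcal/mol between the two distorted partners at the transition state at B3LYP-D3(BJ)/ma-def2-SVP (with p functions on hydrogen) in a conductor-like polarizable continuum model of dimethyl sulfoxide.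

Now the geometry: what separates the two carbons at the top? The optimised structure has C1-C5 at 1.96 Å at the transition state. The forecast of 2.05 Å for C1-C5 came out 0.09 Å too long, which counts as a hit. The path then ends with C1-C5 at 1.67 Å at the product end of the path.

Lengths are one yardstick, and bond orders and charges are another. The bond orders are of Wiberg's kind, in the IAO basis and the charges are IAO charges, at B3LYP-D3(BJ)/ma-def2-SVP (with p functions on hydrogen).

Start with the charge. Between the two partners, partner A has given up 0.46 e of charge at the transition state, and partner B has taken up 0.46 e of charge at the transition state.

Then ask how far each bond has come. The computed geometry carries a C1-C5 bond order of 0.49 at the transition state, a C1-N2 bond order of 1.09 and a C5-O7 bond order of 1.46. C1-C5 has made 59% of its change in bond order.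

The blind forecast that the transition state would be central holds: this is a central transition state.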